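`[CH:4]#[N+:6][O-:7].C[C:8](C)=[CH2:1]>>C[C:8]1(C)[CH:4]=[N:6][O:7][CH2:1]1`

`Fc1ccc([C:4]#[N+:6][O-:7])cc1.C[C:8](C)=[CH2:1]>>C[C:8]1(C)[C:4](c2ccc(F)cc2)=[N:6][O:7][CH2:1]1`

The pair shown is made of two reactions of a single class: from left to right as drawn, a 1,3-dipolar cycloaddition of a nitrile oxide to an alkene each time.

One change separates the two structures: the group on C4, which is hydrogen in the hydrogen member and a 4-fluorophenyl ring in the 4-fluorophenyl member. Left-hand side of the hydrogen member: the nitrile oxide `[CH:4]#[N+:6][O-:7]`, with C4 triple-bonded to N6, N6 formally positive, and O7 formally negative, plus the alkene `[CH2:1]=[C:8](C)C`, whose C8 carries two methyl groups and whose C1 is a methylene end. Left-hand side of the 4-fluorophenyl member: the nitrile oxide `[O-:7][N+:6]#[C:4]c1ccc(F)cc1` and that same alkene. Each right-hand side is a single molecule, `C[C:8]1(C)[CH:4]=[N:6][O:7][CH2:1]1` for the hydrogen member and `C[C:8]1(C)[CH2:1][O:7][N:6]=[C:4]1c1ccc(F)cc1` for the 4-fluorophenyl member, each with a five-membered ring running C4, N6, O7, C1, C8. For both reactions, the right-hand side has two new bonds, C4-C8 and O7-C1. C4-N6 is triple on the left and double on the right, and C8-C1 drops to a single bond. The formal charges on N6 and O7 are gone. The changed group sits directly on C4 on both sides, and C4 is an atom whose bonds change. The fluorine stands further off, on the aryl carbon opposite the one bonded to C4.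

Either member's reaction energy is a difference between the separate, relaxed molecules of the two sides: right-hand side less left-hand side; lower means further towards the negative; at 1.0 kcal/mol or less apart, two reaction energies are too close to call; only the level changes; the reaction energies stay electronic and in the gas phase; at neither level is a structure relaxed again: reactants and products stand as optimised at B3LYP-D3(BJ)/def2-SVP.

The hydrogen member's reaction energy at M06-2X/def2-TZVP amounts to -43.5 kcal/mol, the 4-fluorophenyl member's to -42.2 kcal/mol, so that the hydrogen member lies 1.3 kcal/mol lower.

The reaction energies at ωB97M-V/def2-TZVP are -46.2 kcal/mol (the hydrogen member) and -46.0 kcal/mol (the 4-fluorophenyl member); with a difference of 0.2 kcal/mol no lower member is named.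

The difference, the 4-fluorophenyl member's reaction energy less the hydrogen member's, is itself a reaction energy: that of a formal exchange, the 4-fluorophenyl member's reaction run forwards and the hydrogen member's run backwards.

Between M06-2X/def2-TZVP and ωB97M-V/def2-TZVP the shifts in reaction energy are -2.7 kcal/mol for the hydrogen member, -3.8 kcal/mol for the 4-fluorophenyl member; the difference between the two changes by 1.1 kcal/mol, from +1.3 kcal/mol to +0.2 kcal/mol.

For 865 pairs from 961 reactions of the class, the median sizes are 4.3 kcal/mol for the shift of a reaction energy and 0.3 kcal/mol for the change of a difference; in eight pairs out of ten the change stays at 0.7 kcal/mol or less; for the 595 pairs that can be ranked at M06-2X/def2-TZVP, the ranking at ωB97M-V/def2-TZVP is the same in 561, reversed in none and too close to call in 34; that count includes this pair.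

For one more pair from the class, the difference at M06-2X/def2-TZVP serves as the estimate at ωB97M-V/def2-TZVP, to within 0.7 kcal/mol eight times out of ten; in 561 of the 595 ranked pairs the lower member stays the same; single reaction energies are shifted at least twice as much, 4.3 kcal/mol against 0.3 kcal/mol in the median; the accuracy of either level is not what these counts test.

This pair's own difference changes by 1.1 kcal/mol between the two settings, outside the rule's 0.7 kcal/mol; and a ranking is possible at M06-2X/def2-TZVP (the hydrogen member lower) but not at ωB97M-V/def2-TZVP.

How often such an estimate holds was counted on some computed cases of the class; for further cases it may hold less often.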